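The question: how does the reaction `Br/[C:5](=[CH:9]\CCCC[CH:2]=[CH2:6])[CH:4]=[CH2:1]>>Br[C:5]1=[CH:4][CH2:1][CH2:6][C@@H:2]2CCCC[C@@H:9]21` run, which bonds change on the way, and how high is its barrier?

The bromine sits on C5. C5 is double-bonded to C9 and singly bonded to C4, and C4 is double-bonded to the methylene end C1. C9 carries one hydrogen and a chain of four methylene groups. That chain ends at C2, which carries one hydrogen and is double-bonded to the methylene end C6. The two new bonds are C9-C2 and C1-C6. As drawn, C5-C4 rises to a double bond, while C9-C5, C4-C1 and C2-C6 each drop to a single bond. The drawn product has two fused six-membered rings. In it C5 still bears the bromine, C9 and C2 are the ring-fusion carbons, and the four methylene groups of the chain close the second ring with them. As drawn, from left to right, this step is an intramolecular Diels-Alder reaction.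

The forecaster reasoned that this step should be concerted and run in one stage. It expected C1-C6 to change before C9-C2. The forecaster reasoned that C1 and C6 should meet more freely than the substituted C9 and C2. It also thought the tether would hold back C9-C2 and that the bromine would be too weak to reverse the order. The forecaster expected a transition state central between the two ends of the path. The forecaster reasoned that the barrier should reflect an unactivated diene and an unactivated alkene.

Unless something else is named, an energy here is an electronic energy at B3LYP-D3(BJ)/def2-SVP in the gas phase and a barrier is counted from the minimum at the reactant end of the path, and the bond orders are of Wiberg's kind, in the IAO basis and the charges are IAO charges. Take C9-C2 and C1-C6: at 25% of the stretch of the path in which the bonds change, the electronic energy at B3LYP-D3(BJ)/def2-SVP in the gas phase is 12.0 kcal/mol above the minimum at the reactant end of the path, with C9-C2 at 2.53 Å (bond order 0.13), C1-C6 at 2.44 Å (0.15).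

Where does the transition state lie? 44% of the stretch of the path in which the bonds change lies before the transition state. The blind forecast that the transition state would be central does not hold: judged by how far the bond changes have come at the transition state, 34% on average (under 40% early, over 60% late), the transition state is early; the per cent of the stretch says where it lies on the way, which is another measure. At the saddle point the ring fusion at C9-C2 is cis.

How high is the barrier? The calculation gives a 21.3 kcal/mol barrier above the minimum at the reactant end of the path, in electronic energy at ωB97M-V/def2-TZVP//B3LYP-D3(BJ)/def2-SVP in the gas phase. Beside it stands a 15.5 kcal/mol barrier above the minimum at the reactant end of the path, in electronic energy at B3LYP-D3(BJ)/def2-SVP in the gas phase. The blind forecast of 26.0 kcal/mol for the barrier in electronic energy above the minimum at the reactant end of the path at B3LYP-D3(BJ)/def2-SVP in the gas phase came out 10.5 kcal/mol too high.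

In which order do the two new bonds change? C1-C6 reaches half of its change at 52% of the stretch of the path in which the bonds change, and C9-C2 reaches half of its change at 56% of that stretch. The blind forecast that C1-C6 would change before C9-C2 along the path stays open: the calculation does not settle it. The forecast that the path would run in one stage holds: the path runs in one stage.

Look again at C9-C2 and C1-C6: at 73% of the stretch of the path in which the bonds change, the electronic energy at B3LYP-D3(BJ)/def2-SVP in the gas phase is 0.8 kcal/mol below the minimum at the reactant end of the path, with C9-C2 at 2.06 Å (bond order 0.71), C1-C6 at 1.88 Å (0.82). The point at 73% of that stretch is not the path's end: its energy stands 41.3 kcal/mol above the minimum at the product end of the path. The step has a reaction energy that comes to -42.1 kcal/mol between the minima at the two ends of the path, in electronic energy at B3LYP-D3(BJ)/def2-SVP in the gas phase.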